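`COC[C:2]#[N+:9][S-:3].CC(C)(C)[C:7]#[CH:8]`

The bonds you have to make are C2-C8 and S3-C7, and none has to break outright: `COC[C:2]#[N+:9][S-:3].CC(C)(C)[C:7]#[CH:8]>>COC[c:2]1[n:9][s:3][c:7](C(C)(C)C)[cH:8]1`. Take the reactants one at a time. What is `COC[C:2]#[N+:9][S-:3]`? It is a nitrile sulfide: C2 carries the methoxymethyl group and is triple-bonded to N9, and N9 is bonded to S3. As drawn, N9 bears a formal positive charge and S3 a formal negative charge, so the molecule is neutral overall. You can read C2, N9 and S3 as a three-atom unit with two ends, C2 and S3. What is `[CH:8]#[C:7]C(C)(C)C`? It is a terminal alkyne: C7 carries the tert-butyl group, C8 carries the hydrogen, and the two are joined by a triple bond. That gives you two ends here as well, C7 and C8.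

Which end meets which? The labels tell you: C2 pairs with C8, and S3 pairs with C7. So the carbon bearing the hydrogen ends up bonded to the carbon bearing the methoxymethyl group, and the carbon bearing the tert-butyl group ends up bonded to sulfur. Now walk round `COC[c:2]1[cH:8][c:7](C(C)(C)C)[s:3][n:9]1`. Starting at S3 you pass N9, C2, C8 and C7 and come back to S3, so the product has a five-membered ring. The nitrogen stays bonded to the sulfur, and no atom leaves: every atom of both reactants is in the product. What becomes of the triple bonds? C2-N9 and C8-C7 are drawn triple on the left and are ring bonds on the right. The product is drawn with no formal charges on N9 or S3. The hydrogen on C8 stays on C8, and the ring keeps both substituents: the methoxymethyl group on C2 and the tert-butyl group on C7. All of this is one step: two reactants, one product.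

Each number in a solvent rests on single points at the gas-phase geometries, in electronic energy at B3LYP-D3(BJ)/def2-SVP, and is set against the gas phase; the barrier is counted from the complex of the two partners; up to 0.5 kcal/mol counts as about the same. The calculation finds a barrier of 11.2 kcal/mol in the gas phase for this step. In the conductor-like model acetonitrile raises the barrier by 1.3 kcal/mol and toluene raises it by 0.7 kcal/mol. In SMD acetonitrile raises the barrier by 1.8 kcal/mol and toluene raises it by 1.1 kcal/mol. The conductor-like model and SMD lie within 0.5 kcal/mol of each other in the barrier, for each solvent. The charges are IAO charges. The labelled atoms are C2, N9 and S3 of the nitrile sulfide and C7 and C8 of the alkyne; at them C2-C8 and S3-C7 form, and C2-N9 and C8-C7 go from triple bonds as drawn to bonds of the ring. Signs aside, the labelled atoms bear about as much charge at the transition state as at the reactant end of the path. Of every 100 steps computed alike whose labelled atoms bear about as much charge, signs aside, at the transition state, acetonitrile in the conductor-like model lowers the barrier in 46, leaves it about the same in 36 and raises it in 18: this step is one of the 18 with the higher barrier; in SMD acetonitrile raises this step's barrier.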